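The reactant `O=[S@:6]1[CH2:5][C:1](C2CCC2)=[CH:8][CH2:7][O:9]1` is a six-membered ring made up of S6, C5, C1, C8, C7 and O9. A cyclobutyl group sits on C1, which is double-bonded to C8. C5 is a methylene group between C1 and S6, C7 is a methylene group between C8 and O9, and S6 carries a further oxygen outside the ring. The step as drawn is `O=[S@:6]1[CH2:5][C:1](C2CCC2)=[CH:8][CH2:7][O:9]1>>O=[S:6]=[O:9].C1CC([C:1](=[CH2:5])[CH:8]=[CH2:7])C1`.

As drawn, from left to right, this step is a retro-hetero-Diels-Alder loss of sulfur dioxide from a sultine to a diene.

Two bonds break, C5-S6 and C7-O9. C1-C8 drops to a single bond, whereas C5-C1 and C8-C7 rise to double bonds, and O9-S6 rises to a double bond. Sulfur dioxide, `O=[S:6]=[O:9]`, takes S6 and O9 along with the oxygen outside the ring. The diene `[CH2:7]=[CH:8][C:1](=[CH2:5])C1CCC1` takes C5, C1, C8 and C7, with the cyclobutyl group still on C1. The transition state of the calculation is exo, with the reacting atoms in a ring of six.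

The forecaster reasoned that the two single bonds being broken were weak and that the products would gain a second sulfur-oxygen double bond and diene conjugation. It expected the cyclobutyl group to ease the step slightly. The forecaster concluded that the fragmentation should be easy. The forecaster argued that the reaction energy should still be uphill, since one molecule would give two and the sulfur dioxide would lose two bonding partners.

How high is the climb? Unless something else is named, an energy here is an electronic energy at ωB97M-V/def2-TZVP on geometries from B3LYP-D3(BJ)/def2-SVP in the gas phase, and a barrier is counted from the reactant at its lowest located minimum. The calculation arrives at a barrier in electronic energy above the reactant at its lowest located minimum at ωB97M-V/def2-TZVP//B3LYP-D3(BJ)/def2-SVP in the gas phase that comes to 26.2 kcal/mol. The blind forecast of 21.0 kcal/mol for the barrier in electronic energy above the reactant at its lowest located minimum at ωB97M-V/def2-TZVP//B3LYP-D3(BJ)/def2-SVP in the gas phase was 5.2 kcal/mol too low.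

The same saddle point can also be quoted in other kinds of energy. Zero-point motion brings a barrier in electronic energy with zero-point energy above the reactant at its lowest located minimum at ωB97M-V/def2-TZVP//B3LYP-D3(BJ)/def2-SVP in the gas phase that comes to 24.3 kcal/mol. The enthalpy of activation is the difference in enthalpy between the saddle point and the reactant, each taken as its electronic energy plus its zero-point and thermal energy. For this quantity the calculation has a barrier in enthalpy above the reactant at its lowest located minimum at ωB97M-V/def2-TZVP//B3LYP-D3(BJ)/def2-SVP in the gas phase that comes to 24.5 kcal/mol. The next kind of energy brings a barrier in free energy (harmonic, 1 atm) above the reactant at its lowest located minimum at ωB97M-V/def2-TZVP//B3LYP-D3(BJ)/def2-SVP in the gas phase that comes to 23.9 kcal/mol, and its other standard state brings a barrier in free energy (harmonic, 1 M) above the reactant at its lowest located minimum at ωB97M-V/def2-TZVP//B3LYP-D3(BJ)/def2-SVP in the gas phase that comes to 23.9 kcal/mol. The treatment of the low modes yields a barrier in free energy (low modes after Grimme, 1 atm) above the reactant at its lowest located minimum at ωB97M-V/def2-TZVP//B3LYP-D3(BJ)/def2-SVP in the gas phase that comes to 24.1 kcal/mol, and its other standard state yields a barrier in free energy (low modes after Grimme, 1 M) above the reactant at its lowest located minimum at ωB97M-V/def2-TZVP//B3LYP-D3(BJ)/def2-SVP in the gas phase that comes to 24.1 kcal/mol.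

The geometries can stay fixed while the level changes. The barrier in electronic energy above the reactant at its lowest located minimum in the gas phase, always with the saddle point and the minima on both sides as optimised at B3LYP-D3(BJ)/def2-SVP, comes to 21.9 kcal/mol at B3LYP-D3(BJ)/def2-SVP, 29.0 kcal/mol at M06-2X/6-311+G(d,p), 30.6 kcal/mol at M06-2X/6-31G(d), 29.9 kcal/mol at ωB97X-D/def2-SVP and 26.2 kcal/mol at ωB97M-V/def2-TZVP. Set against the level of the geometries, in electronic energy in the gas phase, the change from B3LYP-D3(BJ)/def2-SVP to M06-2X/6-311+G(d,p)//B3LYP-D3(BJ)/def2-SVP raises the barrier, counted from the reactant at its lowest located minimum, by 7.1 kcal/mol. Likewise, in electronic energy in the gas phase, the change from B3LYP-D3(BJ)/def2-SVP to M06-2X/6-31G(d)//B3LYP-D3(BJ)/def2-SVP raises the barrier, counted from the reactant at its lowest located minimum, by 8.7 kcal/mol. Finally, in electronic energy in the gas phase, the change from B3LYP-D3(BJ)/def2-SVP to ωB97X-D/def2-SVP//B3LYP-D3(BJ)/def2-SVP raises the barrier, counted from the reactant at its lowest located minimum, by 8.0 kcal/mol.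

The step ends on a 7.3 kcal/mol reaction energy in electronic energy between the minima at the two ends of the path at ωB97M-V/def2-TZVP//B3LYP-D3(BJ)/def2-SVP in the gas phase. The level of the geometries assigns an 8.3 kcal/mol reaction energy in electronic energy between the minima at the two ends of the path at B3LYP-D3(BJ)/def2-SVP in the gas phase. The step closes with a 10.3 kcal/mol reaction energy in electronic energy between the separate, relaxed molecules of the two sides at ωB97M-V/def2-TZVP//B3LYP-D3(BJ)/def2-SVP in the gas phase. The blind forecast of 10.0 kcal/mol for the reaction energy in electronic energy between the separate, relaxed molecules of the two sides at ωB97M-V/def2-TZVP//B3LYP-D3(BJ)/def2-SVP in the gas phase was 0.3 kcal/mol too low, which counts as a hit.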